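What does the forecaster have on the board? It has the structures, the bonds that change, the level and the medium. What it lacks is every number of the calculation. The reaction on the board is `O=CC[N:9]1CCCC1.[CH3:4][Br:2]>>O=CC[N+:9]1([CH3:4])CCCC1.[Br-:2]`. The step drawn here, read from left to right, is a Menshutkin reaction (an amine with an alkyl halide). Partner A is `O=CC[N:9]1CCCC1`, which bears N9, and partner B is `[CH3:4][Br:2]`, which bears Br2 and C4.

Let us read the drawing. Partner A has a five-membered ring containing N9, and a methylene joins N9 to an aldehyde group. Partner B is a methyl group, with C4 bonded to Br2. Across the arrow, N9-C4 forms and C4-Br2 breaks. The right side shows a formal positive charge on N9 beside a bromide anion.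

From these structures one would expect N9 to attack C4 and displace bromide. The forecaster reasoned that the ring would tie back its two arms and leave the lone pair on N9 exposed. It thought the aldehyde would draw electron density through the intervening methylene and make N9 somewhat less nucleophilic. The forecaster judged the methyl carbon to be an open target and bromide a good leaving group. It concluded that the barrier would sit somewhat above what a very strong amine nucleophile would show. The forecaster pictured a fairly symmetric methyl transfer. It expected C4-Br2 to be stretched from its normal length and N9-C4 to be still well beyond its eventual single-bond value. The forecaster guessed a length for each of the two bonds. It concluded that the transition state would be central.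

Now we turn to the calculation, starting with the geometry. The optimised structure has an angle N9-C4-Br2 of 179° at the transition state. Take the forming bond, where the structures give us N9-C4 measuring 1.51 Å at the product end of the path and N9-C4 measuring 2.22 Å at the transition state. The forecast of 2.10 Å for N9-C4 came out 0.12 Å too short, which counts as a hit. On the breaking side we have C4-Br2 measuring 1.98 Å at the reactant end of the path and C4-Br2 measuring 2.35 Å at the transition state. The forecast of 2.45 Å for C4-Br2 came out 0.10 Å too long, which counts as a hit.

Charges are IAO charges and bond orders are Wiberg bond orders in the IAO basis, at B3LYP-D3(BJ)/ma-def2-SVP (with p functions on hydrogen). In the calculation we find an N9-C4 bond order of 0.31 at the transition state and a C4-Br2 bond order of 0.59. N9-C4 stands at 32% of its change in bond order, and C4-Br2 stands at 40% of its change in bond order. The two forming and breaking bonds have made 36% of their change in bond order on average. The two bonds also carry a synchronicity of 0.89 at the transition state. As to where the saddle point sits on the path, the blind forecast that the transition state would be central does not hold: the transition state is early.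

What about the charge? The path opens with Br2 with a charge of -0.14 e at the reactant end of the path and arrives at Br2 with a charge of -0.54 e at the transition state. On the nucleophile's side we write down N9 with a charge of -0.26 e at the reactant end of the path and N9 with a charge of -0.15 e at the transition state. Partner A has given up 0.26 e of charge at the transition state, and partner B has taken up 0.26 e of charge at the transition state.

The orbitals go on the board next. The gap from the HOMO of partner A to the LUMO of partner B at B3LYP-D3(BJ)/ma-def2-SVP (with p functions on hydrogen), 5.1 eV, is smaller than the gap from the HOMO of partner B to the LUMO of partner A at B3LYP-D3(BJ)/ma-def2-SVP (with p functions on hydrogen), 6.7 eV.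

Now for the energies. For everything that comes, barriers are counted from the separated molecules; the geometries were optimised in that medium too; unless something else is named they are given in enthalpy, in a conductor-like polarizable continuum model of acetonitrile, at ωB97M-V/def2-TZVP//B3LYP-D3(BJ)/ma-def2-SVP (with p functions on hydrogen). What does it cost to bring each partner into its shape at the saddle point? The electronic distortion energy of partner A at B3LYP-D3(BJ)/ma-def2-SVP (with p functions on hydrogen) in a conductor-like polarizable continuum model of acetonitrile, 1.6 kcal/mol, is smaller than that of partner B, 15.6 kcal/mol. The 1.6 kcal/mol of electronic energy to distort partner A, the 15.6 kcal/mol of electronic energy to distort partner B and the electronic interaction energy of -11.6 kcal/mol between them add up to the barrier of 5.6 kcal/mol in electronic energy above the separated molecules at B3LYP-D3(BJ)/ma-def2-SVP (with p functions on hydrogen) in a conductor-like polarizable continuum model of acetonitrile.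

For the whole step the calculation has a reaction energy in enthalpy between the separate, relaxed molecules of the two sides at ωB97M-V/def2-TZVP//B3LYP-D3(BJ)/ma-def2-SVP (with p functions on hydrogen) in a conductor-like polarizable continuum model of acetonitrile that comes to -17.4 kcal/mol.

Last comes the climb itself. On the geometries optimised at B3LYP-D3(BJ)/ma-def2-SVP (with p functions on hydrogen), the saddle point's and those of the minima on both sides, the barrier in enthalpy above the separated molecules in a conductor-like polarizable continuum model of acetonitrile comes to 7.0 kcal/mol at B3LYP-D3(BJ)/ma-def2-SVP (with p functions on hydrogen), 7.9 kcal/mol at B3LYP-D3(BJ)/def2-TZVP, 10.6 kcal/mol at PBE0-D3(BJ)/def2-TZVP, 12.8 kcal/mol at ωB97X-D/def2-TZVP and 12.5 kcal/mol at ωB97M-V/def2-TZVP. The blind forecast of 22.0 kcal/mol for the barrier in enthalpy above the separated molecules at ωB97M-V/def2-TZVP//B3LYP-D3(BJ)/ma-def2-SVP (with p functions on hydrogen) in a conductor-like polarizable continuum model of acetonitrile came out 9.5 kcal/mol too high.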